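Which bonds are broken and made in `CC(=O)N(C)[C:3]1=[CH:2][CH2:7][O:5][C:9](=O)[CH2:4]1>>CC(=O)N(C)[C:3]([CH:2]=[CH2:7])=[CH2:4].O=[C:9]=[O:5]`, and which molecules stand on each side?

The step drawn here, read from left to right, is a retro-hetero-Diels-Alder loss of carbon dioxide from a 3,6-dihydro-2-pyranone to a diene.

The bonds to break are C4-C9 and C7-O5, and no two atoms that stand apart in the reactant become bonded. Between atoms that stay bonded, C4-C3 rises to a double bond, C2-C7 rises to a double bond, O5-C9 rises to a double bond, and C3-C2 drops to a single bond. The reactant `CC(=O)N(C)[C:3]1=[CH:2][CH2:7][O:5][C:9](=O)[CH2:4]1` is a cyclic ester with six ring atoms, five carbons and the oxygen O5; C9 is its carbonyl carbon, and O5 is the ester oxygen that links C9 to C7. C3, a ring carbon of the double bond, carries an amide nitrogen bearing one methyl and one acetyl group. C2 carries one hydrogen, and C4 and C7, the ring carbons of the two breaking bonds, carry two hydrogens each. The diene `[CH2:7]=[CH:2][C:3](=[CH2:4])N(C)C(C)=O` is an open chain of C4, C3, C2 and C7 with methylene ends at C4 and C7, and the amide nitrogen stands on C3. The other product, `O=[C:9]=[O:5]`, is built from C9, O5 and the carbonyl oxygen of C9.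

Throughout this class one molecule becomes two; the geometries, the harmonic frequencies and the energies all come from one level, B3LYP-D3(BJ)/def2-SVP in the gas phase; for both reaction energies the reactant side's energy is taken off the product side's: a difference between the separate, relaxed molecules of the two sides. This step has an electronic reaction energy of 1.4 kcal/mol; with zero-point energy it stands at -2.8 kcal/mol: a correction of -4.2 kcal/mol. Every vibration keeps some energy even at absolute zero, its zero-point energy; one molecule ends as two, so some vibrations have turned into free motion, and the product side holds less zero-point energy. Whatever the class, over 8,144 computed steps in which one molecule becomes two, the largest with 24 non-hydrogen atoms, around a median of -3.8 kcal/mol, four in five of the corrections lie from -5.0 kcal/mol to -2.4 kcal/mol; for a step whose class is not counted, that gives: electronic reaction energy less 3.8 kcal/mol, margin 1.4 kcal/mol. Set apart as this class, 492 counted steps show a median correction of -3.6 kcal/mol, with -3.9 kcal/mol to -3.3 kcal/mol for four in five; this step lies under that range. The finer rule puts the reaction energy with zero-point energy of a further step of the class at its electronic reaction energy less 3.6 kcal/mol, margin 0.3 kcal/mol, that range's farthest reach from its median; neither margin says how accurate a reaction energy is at this level: each measures the spread of the correction. This step by the coarser rule: -2.4 kcal/mol, against -2.8 kcal/mol from the calculation, a gap of 0.4 kcal/mol, inside that rule's margin of 1.4 kcal/mol. The class's rule, worked likewise: 1.4 kcal/mol less 3.6 kcal/mol gives -2.2 kcal/mol, 0.6 kcal/mol from the computed -2.8 kcal/mol, outside the class's margin of 0.3 kcal/mol; here the coarser rule comes nearer.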